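`C[C:3]1=[CH:6][CH:5]=[C:7](C(=O)C(F)(F)F)[CH2:8][S:10](=O)(=O)[CH2:2]1>>C[C:3](/[CH:6]=[CH:5]\[C:7](C(=O)C(F)(F)F)=[CH2:8])=[CH2:2].O=[S:10]=O`

`C[C:3]1=[CH:6][CH:5]=[C:7](c2cc(F)cc(F)c2)[CH2:8][S:10](=O)(=O)[CH2:2]1>>C[C:3](/[CH:6]=[CH:5]\[C:7](c1cc(F)cc(F)c1)=[CH2:8])=[CH2:2].O=[S:10]=O`

As drawn, from left to right, either reaction is a cheletropic loss of sulfur dioxide from a 2,7-dihydrothiepine 1,1-dioxide to a hexa-1,3,5-triene whose middle double bond is cis along the chain.

The two reactants differ at a single position, the group on C7: the trifluoroacetyl member carries a trifluoroacetyl group there, joined through its carbonyl carbon, and the 3,5-difluorophenyl member carries a 3,5-difluorophenyl ring, joined through a ring carbon. The rest of the two molecules is drawn alike. Each reactant is a seven-membered ring of six carbons and one sulfur, and the sulfur carries two oxygens. Going round the ring, S10 is bonded to the methylene carbon C8, then come C7, C5, C6 and C3, and the methylene carbon C2 closes the ring back to S10. C3 bears a methyl group, and the ring's double bonds are C7-C5 and C6-C3. In both members two bonds break, C8-S10 and C2-S10, and no bond forms between atoms that are apart in the reactant. C8-C7 rises to a double bond, C5-C6 rises to a double bond and C3-C2 rises to a double bond, while C7-C5 drops to a single bond and C6-C3 drops to a single bond. The varied group stands on C7, which is directly bonded to C8, one of the two carbons that part from S10; C7 itself has no bond to S10. Each reaction gives sulfur dioxide, made up of S10 and its two oxygens, and an open chain running from C2 through C3, C6, C5 and C7 to C8, with the methyl group on C3 and the varied group on C7.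

At 1.0 kcal/mol or less a gap counts as too close to call; all barriers here are electronic energies from one level, B3LYP-D3(BJ)/def2-SVP; either member's barrier starts from the reactant at its lowest located minimum; one set of geometries, from the gas phase, serves both media.

In the gas phase the barrier is 22.2 kcal/mol for the trifluoroacetyl member and 22.7 kcal/mol for the 3,5-difluorophenyl member: the two lie 0.5 kcal/mol apart, too close to call.

For the trifluoroacetyl member the barrier in a conductor-like polarizable continuum model of acetonitrile is 23.7 kcal/mol, for the 3,5-difluorophenyl member it is 22.6 kcal/mol; the gap is 1.1 kcal/mol, and the lower barrier is the 3,5-difluorophenyl member's.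

The barriers move by +1.5 kcal/mol for the trifluoroacetyl member and by -0.1 kcal/mol for the 3,5-difluorophenyl member between the gas phase and the conductor-like model of acetonitrile; taken as the 3,5-difluorophenyl member's barrier less the trifluoroacetyl member's, the gap is +0.5 kcal/mol in the gas phase and -1.1 kcal/mol in the conductor-like model of acetonitrile, a move of 1.6 kcal/mol.

Taking the counted pairs of the class together, 128 pairs of 92 reactions, the same change of medium moves a barrier by 1.2 kcal/mol in the median and a pair's gap by 0.3 kcal/mol, sizes without sign; eight of ten gaps move by 0.6 kcal/mol or less; among the 67 pairs with a called gap in the gas phase the order is the same in the conductor-like model of acetonitrile for 61, the other way round for none and too close to call for 6; the count takes in this pair too.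

With a further pair of the class in view, the estimate of the gap in the conductor-like model of acetonitrile is the gap in the gas phase, to within 0.6 kcal/mol in eight cases of ten; a barrier by itself moves by 1.2 kcal/mol in the median, at least twice as far as a gap (0.3 kcal/mol); these numbers leave aside how near the continuum model comes to the truth.

For this pair the gap's move is 1.6 kcal/mol: beyond the 0.6 kcal/mol that covers eight cases of ten; the order of the two is too close to call in the gas phase and called in the conductor-like model of acetonitrile, with the 3,5-difluorophenyl member the lower.

How often such an estimate holds was counted on some computed cases of the class; for further cases it may hold less often.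

With the geometries unchanged, a better level, ωB97M-V/def2-TZVP, gives gas-phase barriers of 38.3 kcal/mol for the trifluoroacetyl member and 38.5 kcal/mol for the 3,5-difluorophenyl member.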